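Which bonds change in the step `C[N:1]1[C:5](=[O:8])[C:6](=[O:10])[CH:4]=[C:7]1c1ncco1>>C/[N:1]=[C:7](\c1ncco1)[CH:4]=[C:6]=[O:10].[C-:5]#[O+:8]`, and how far does its computed barrier shift?

N1 carries a methyl group and is bonded to C5 and C7. C5 is an amide carbonyl carbon bearing O8, and its neighbour C6 is a ketone carbonyl carbon bearing O10. C7 carries an oxazole ring, attached through the ring carbon that lies between the ring nitrogen and the ring oxygen, and C4 carries one hydrogen. As drawn, from left to right, this step is a loss of carbon monoxide from a pyrrole-2,3-dione to an imidoylketene.

The reactant has a five-membered ring made of N1, C5, C6, C4 and C7. Two bonds break, N1-C5 and C5-C6, and this opens the ring and frees C5 with O8 as carbon monoxide. C5-O8, drawn double in the reactant, is drawn triple in that product, with a formal negative charge on C5 and a formal positive charge on O8. N1-C7 rises to a double bond, and N1 keeps its methyl group as the imine nitrogen. C4-C7 drops to a single bond. C6-C4 rises to a double bond, and C6, now bonded to C4 and O10 alone, is the central carbon of the ketene.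

Barriers are heights above the reactant at its lowest located minimum; the barriers told here are electronic energies, all at B3LYP-D3(BJ)/def2-SVP; no structure was relaxed in a solvent model: each such model acts on the gas-phase geometries as they are. For this step a barrier of 45.5 kcal/mol in the gas phase stands beside one of 48.1 kcal/mol in a conductor-like polarizable continuum model of toluene, a shift of +2.6 kcal/mol with the change of medium. Looking at all 245 counted steps of this class, the barrier shifts by a median of +2.8 kcal/mol, in eight of ten steps by +2.1 kcal/mol to +3.2 kcal/mol; this step, itself counted, lies within that span. Turning to a further step of this class, add 2.8 kcal/mol to the value in the gas phase, and the result estimates that step's barrier in the conductor-like model of toluene, in most cases within 0.7 kcal/mol (so far does the span reach from its median); the margin is as wide as the shift scatters in the class and says nothing of a model's accuracy. On the present step 45.5 kcal/mol plus 2.8 kcal/mol comes out at 48.3 kcal/mol; computed in the conductor-like model of toluene, the barrier is 48.1 kcal/mol; the two lie 0.2 kcal/mol apart, inside the margin; with nothing added the gap would be 2.6 kcal/mol.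

How often such an estimate holds was counted on some computed cases of the class; for further cases it may hold less often.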